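`FC(F)[C:6]#[N+:4][CH2-:5].C[N:7]=[CH2:2]`

The bonds to make are C6-C2 and C5-N7, and the whole change is drawn in `FC(F)[C:6]#[N+:4][CH2-:5].C[N:7]=[CH2:2]>>C[N:7]1[CH2:5][N:4]=[C:6](C(F)F)[CH2:2]1`. As drawn, from left to right, this step is a 1,3-dipolar cycloaddition of a nitrile ylide to an imine. Partner A is `[CH2-:5][N+:4]#[C:6]C(F)F`, which bears N4, C5 and C6, and partner B is `[CH2:2]=[N:7]C`, which bears C2 and N7. Every atom of both partners ends up in the product, and no atom leaves. C2-N7 drops to a single bond, and N4-C6 drops from a triple to a double bond. The product is a five-membered ring. The difluoromethyl group sits on C6, the methyl group sits on N7, and C2 and C5 each carry two hydrogens. How do the frontier orbitals of the two partners line up? The calculation has a gap of 6.0 eV from the HOMO of partner A to the LUMO of partner B at B3LYP-D3(BJ)/def2-SVP, and next to it a gap of 5.8 eV from the HOMO of partner B to the LUMO of partner A at B3LYP-D3(BJ)/def2-SVP.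

Now the saddle point, which has a single imaginary frequency of 322i cm-1. How close have the reacting atoms come there? The optimised structure has lengths of 2.37 Å for C6-C2 and 2.28 Å for C5-N7 at the transition state. The product end has a C6-C2 distance of 1.52 Å at the product end of the path and a C5-N7 distance of 1.47 Å. Which of the two new bonds has come further? Bond orders are Wiberg bond orders in the IAO basis and charges are IAO charges, at B3LYP-D3(BJ)/def2-SVP. The computed values are a bond order of 0.26 for C6-C2 at the transition state and a bond order of 0.25 for C5-N7. At the transition state, C6-C2 and C5-N7 are about equally far along. And the bonds that each partner brings along? Here the saddle point has a bond order of 1.71 for C2-N7 at the transition state and a bond order of 1.52 for C5-N4. What happens to the charge on the two atoms that meet in C5-N7? On C5 the calculation has -0.25 e on C5 at the reactant end of the path, then -0.14 e on C5 at the transition state. On N7 the pair is -0.25 e on N7 at the reactant end of the path, then -0.29 e on N7 at the transition state. Where does this point lie between the two ends? On average the two forming bonds stand at 25% of their change in bond order, and the transition state is early. The path has a single stage.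

How high is the climb to that point? What follows is electronic energy at ωB97M-V/def2-TZVP on geometries from B3LYP-D3(BJ)/def2-SVP in the gas phase, with each barrier counted from the complex of the two partners, wherever nothing else is named. The calculation puts the step at a barrier of 11.0 kcal/mol at ωB97M-V/def2-TZVP//B3LYP-D3(BJ)/def2-SVP in the gas phase, in electronic energy, above the complex of the two partners. What does a continuum solvent do to that climb? Going from the gas phase to the SMD (solvation model based on density) continuum model of acetonitrile at B3LYP-D3(BJ)/def2-SVP, in electronic energy, moves the barrier, counted from the complex of the two partners, by 0.4 kcal/mol: the two values count as about the same. And where does the step end? The path closes with a reaction energy of -64.9 kcal/mol at ωB97M-V/def2-TZVP//B3LYP-D3(BJ)/def2-SVP in the gas phase, in electronic energy, between the minima at the two ends of the path.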